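What exactly is "the barrier" of this step, when so many different numbers can be quoted for it?

Let us start from the step as drawn: `CO[C@@H]1[C@@H](C#N)[C@@H:3]2[CH:1]=[CH:9][C@H:8]1[C:6](=O)[O:7]2>>O=[C:6]=[O:7].CO[C@@H]1[C@@H](C#N)[CH:3]=[CH:1][CH:9]=[CH:8]1`. On the left, O7 sits on C3 and C6 sits on C8, and C6 carries the carbonyl oxygen. The carbon next to C3 bears the cyano group, and the carbon next to C8 bears the methoxy group. C3 and C8 are also linked through C1 and C9, which hold the drawn double bond. Two bonds break, C8-C6 and C3-O7. C8-C9 and C1-C3 each rise to a double bond, C9-C1 drops to a single bond, and O7-C6 gains double-bond character as carbon dioxide leaves.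

The step drawn here, read from left to right, is a retro-Diels-Alder loss of carbon dioxide from the bicyclic adduct of a 2-pyrone and an alkene.

From the structures one would expect a single concerted event, with six electrons moving around a cyclic array. The forecaster reasoned that forming linear carbon dioxide and a conjugated diene should pull the reaction forward. The loss of two strong sigma bonds should count against that. The forecaster concluded that the reaction should run downhill in electronic energy, over a concerted barrier.

Now for the height of the climb. To fix our terms, unless something else is named, an energy here is an electronic energy at ωB97M-V/def2-TZVP on geometries from B3LYP-D3(BJ)/def2-SVP in the gas phase and a barrier is counted from the reactant at its lowest located minimum. The calculation gives a barrier that comes to 40.2 kcal/mol in electronic energy above the reactant at its lowest located minimum at ωB97M-V/def2-TZVP//B3LYP-D3(BJ)/def2-SVP in the gas phase. The blind forecast of 30.0 kcal/mol for the barrier in electronic energy above the reactant at its lowest located minimum at ωB97M-V/def2-TZVP//B3LYP-D3(BJ)/def2-SVP in the gas phase was 10.2 kcal/mol too low.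

That is one number among several, so let us change the kind of energy, one term at a time. Zero-point energy is the vibrational energy that a molecule keeps even at absolute zero. Counting it brings us to a barrier that comes to 37.6 kcal/mol in electronic energy with zero-point energy above the reactant at its lowest located minimum at ωB97M-V/def2-TZVP//B3LYP-D3(BJ)/def2-SVP in the gas phase. Enthalpy is the next kind, with a barrier that comes to 38.0 kcal/mol in enthalpy above the reactant at its lowest located minimum at ωB97M-V/def2-TZVP//B3LYP-D3(BJ)/def2-SVP in the gas phase. Free energy comes next, and there the saddle point stands at a barrier that comes to 36.9 kcal/mol in free energy (harmonic, 1 atm) above the reactant at its lowest located minimum at ωB97M-V/def2-TZVP//B3LYP-D3(BJ)/def2-SVP in the gas phase. Treating the low modes after Grimme and moving to the molar standard state yields a barrier that comes to 37.1 kcal/mol in free energy (low modes after Grimme, 1 M) above the reactant at its lowest located minimum at ωB97M-V/def2-TZVP//B3LYP-D3(BJ)/def2-SVP in the gas phase.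

Now keep the geometries and change the method. On the geometries optimised at B3LYP-D3(BJ)/def2-SVP, the saddle point's and those of the minima on both sides, the barrier in electronic energy above the reactant at its lowest located minimum in the gas phase comes to 33.0 kcal/mol at B3LYP-D3(BJ)/def2-SVP, 32.6 kcal/mol at B3LYP-D3(BJ)/6-31G(d), 37.0 kcal/mol at PBE0-D3(BJ)/def2-TZVP, 38.6 kcal/mol at ωB97X-D/def2-TZVP and 40.2 kcal/mol at ωB97M-V/def2-TZVP.

Last, a continuum solvent enters, first one and then another. The barrier, counted from the reactant at its lowest located minimum, falls by 1.9 kcal/mol on the way from the gas phase into a conductor-like polarizable continuum model of acetonitrile, at B3LYP-D3(BJ)/def2-SVP, in electronic energy. The barrier, counted from the reactant at its lowest located minimum, moves by 0.9 kcal/mol on the way from the gas phase into a conductor-like polarizable continuum model of toluene, at B3LYP-D3(BJ)/def2-SVP, in electronic energy: the two values count as about the same.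

That leaves the question of where the step leads. The path has a -6.1 kcal/mol reaction energy in electronic energy between the minima at the two ends of the path at ωB97M-V/def2-TZVP//B3LYP-D3(BJ)/def2-SVP in the gas phase. The separated products show a -2.3 kcal/mol reaction energy in electronic energy between the separate, relaxed molecules of the two sides at ωB97M-V/def2-TZVP//B3LYP-D3(BJ)/def2-SVP in the gas phase. The blind forecast of -13.0 kcal/mol for the reaction energy in electronic energy between the separate, relaxed molecules of the two sides at ωB97M-V/def2-TZVP//B3LYP-D3(BJ)/def2-SVP in the gas phase was 10.7 kcal/mol too low.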